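`O=[S:6]1(=O)[CH2:8][CH:5]=[CH:1][C@H:9]1c1ccc(Br)cc1>>O=[S:6]=O.Brc1ccc(/[CH:9]=[CH:1]/[CH:5]=[CH2:8])cc1`

`O=[S:6]1(=O)[CH2:8][CH:5]=[CH:1][C@H:9]1c1ccccn1>>O=[S:6]=O.c1ccc(/[CH:9]=[CH:1]/[CH:5]=[CH2:8])nc1`

One class holds both reactions shown: taken from left to right as drawn, either one is a cheletropic loss of sulfur dioxide from a 3-sulfolene to a diene.

The single change between the two structures is the group on C9: the 4-bromophenyl member carries a 4-bromophenyl group there, the 2-pyridyl member a 2-pyridyl group. On the left-hand side of each reaction stands one molecule, a five-membered ring of one sulfur atom and four carbon atoms, with two oxygen atoms on the sulfur. On the right-hand side stand two molecules: sulfur dioxide and an open-chain diene with the changed group at one end and a methylene group at the other. The same bonds change in both reactions. C8-S6 and C9-S6 break, and the ring is gone. C5-C1 drops to a single bond. C8-C5 rises to a double bond, and C1-C9 rises to a double bond. On both sides the changed group stands on C9, itself an atom whose bonds change: C9 is bonded to S6 on the left-hand side and joined to C1 by a double bond on the right-hand side. In both members a ring carbon of the group is attached to C9. In the 2-pyridyl member the ring nitrogen is bonded to that carbon; in the 4-bromophenyl member the bromine stands on the ring carbon opposite it.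

Lower means further towards the negative; at 1.0 kcal/mol or less apart, two reaction energies are too close to call; the reaction energies compared are electronic ones, from the single level B3LYP-D3(BJ)/def2-SVP; reactants and products keep their gas-phase structures, and the solvent model is applied to these in a single-point calculation; either member's reaction energy is a difference between the separate, relaxed molecules of the two sides: right-hand side less left-hand side.

In the gas phase, 3.4 kcal/mol is computed as the reaction energy of the 4-bromophenyl member, 2.7 kcal/mol as that of the 2-pyridyl member; the two differ by 0.7 kcal/mol: too close to call.

In a conductor-like polarizable continuum model of acetonitrile the reaction energy of the 4-bromophenyl member is 6.3 kcal/mol and that of the 2-pyridyl member 5.1 kcal/mol, so that the 2-pyridyl member lies 1.2 kcal/mol lower.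

Subtracting the 4-bromophenyl member's reaction energy from the 2-pyridyl member's gives the energy of a formal exchange: the 2-pyridyl member's reaction forwards, the 4-bromophenyl member's backwards.

As the medium changes, the 4-bromophenyl member's reaction energy shifts by +2.9 kcal/mol, the 2-pyridyl member's by +2.4 kcal/mol; the difference reads -0.7 kcal/mol in the gas phase and -1.2 kcal/mol in the conductor-like model of acetonitrile and so changes by 0.5 kcal/mol.

In this class, where 365 pairs of 285 reactions are counted, signs aside, the median is 3.2 kcal/mol for a reaction energy's shift and 0.5 kcal/mol for a difference's change, and 0.9 kcal/mol bounds the change in eight pairs out of ten; of 269 pairs with a lower member in the gas phase, that member is still the lower in the conductor-like model of acetonitrile in 258, the other one in none, and the call is too close in 11; this pair was itself counted.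

If a further pair from the class is to be judged, take the difference as it stands in the gas phase and use that value in the conductor-like model of acetonitrile: eight pairs out of ten stay within 0.9 kcal/mol; the ranking is kept in 258 of 269 ranked pairs; single reaction energies are shifted at least twice as much, 3.2 kcal/mol against 0.5 kcal/mol in the median; agreement between the two settings is counted; the accuracy of the continuum model is a separate matter.

The rule, applied to this pair, misses by 0.5 kcal/mol, within the 0.9 kcal/mol allowed; no ranking can be given in the gas phase; in the conductor-like model of acetonitrile the 2-pyridyl member is the lower.

How often such an estimate holds was counted on some computed cases of the class; for further cases it may hold less often.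

With the geometries unchanged, a better level, ωB97M-V/def2-TZVP, gives gas-phase reaction energies of +13.6 kcal/mol for the 4-bromophenyl member and +12.6 kcal/mol for the 2-pyridyl member.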